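What path does the step `F[C:5][F:6].CC[C:4]#[C:1]C1OCCO1>>CC[C:4]1=[C:1](C2OCCO2)[C@@:5]1(F)[F:6]` take, and how high is its barrier?

As drawn, C5 carries two fluorine atoms and no third partner. The triple bond C4-C1 joins two carbons that hold no hydrogen atom: C4 bears an ethyl group and C1 a cyclic acetal group. That acetal is a five-membered ring with two oxygen atoms. Two bonds form, C5-C4 and C5-C1, and C4-C1 drops to a double bond. In the drawn product C5 is bonded to C1, C4 and both fluorine atoms.

As drawn, from left to right, this step is an addition of a singlet carbene to an alkyne (a cyclopropene forms).

The forecaster reasoned that the fluorine lone pairs would feed the empty orbital of C5 and leave a sluggish, selective electrophile. It judged an alkyne to be a poorer partner than an alkene, and it expected a barrier above that of an alkene addition. The forecaster thought the acetal group on C1 would withdraw electrons through its two oxygens. It reasoned that the ethyl group would help C4 carry positive charge. It concluded that C5-C1 would shorten ahead of C5-C4. The forecaster expected a strongly exothermic addition with little reorganization of the carbene, and it concluded that the transition state would be early. It expected no intermediate and no plateau, with the ring closing in one continuous stage.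

Barriers are counted from the complex of the two partners; unless something else is named they are given in electronic energy, in the gas phase, at B3LYP-D3(BJ)/def2-SVP. By bond order is meant the Wiberg bond order in the IAO basis, by charge the IAO charge.

Along the path the atoms to watch are C5, C4 and C1: 2% into the stretch of the path in which the bonds change, the electronic energy at B3LYP-D3(BJ)/def2-SVP in the gas phase stands at 4.0 kcal/mol above the complex of the two partners; C5-C4 is 2.55 Å long (bond order 0.08), C5-C1 is 2.75 Å long (0.08).

Where does the transition state lie? The transition state comes at 35% of the stretch of the path in which the bonds change. The calculation gives a 12.6 kcal/mol barrier in electronic energy above the complex of the two partners at ωB97M-V/def2-TZVP//B3LYP-D3(BJ)/def2-SVP in the gas phase. The path itself carries an 8.5 kcal/mol barrier in electronic energy above the complex of the two partners at B3LYP-D3(BJ)/def2-SVP in the gas phase. The blind forecast of 12.0 kcal/mol for the barrier in electronic energy above the complex of the two partners at B3LYP-D3(BJ)/def2-SVP in the gas phase came out 3.5 kcal/mol too high. As to position, the blind forecast that the transition state would be early holds: judged by how far the bond changes have come at the transition state, 34% on average (under 40% early, over 60% late), the transition state is early; the per cent of the stretch says where it lies on the way, which is another measure.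

C5-C4 is half changed at 42% of the stretch of the path in which the bonds change; C5-C1 is half changed at 51% of that stretch. Turning to the sequence: the blind forecast that C5-C1 would change before C5-C4 along the path has the numbers leaning against it: they put C5-C4 ahead, though not by enough on every measure for a firm call. The forecast that the path would run in one stage holds: along the path the bonds change in one stage.

Now look again at C5, C4 and C1: 98% into the stretch of the path in which the bonds change, the electronic energy at B3LYP-D3(BJ)/def2-SVP in the gas phase stands at 20.2 kcal/mol below the complex of the two partners; C5-C4 is 1.41 Å long (bond order 1.05), C5-C1 is 1.66 Å long (0.85).

The point at 98% of that stretch is not the path's end: its energy stands 30.7 kcal/mol above the minimum at the product end of the path. The step has a reaction energy of -50.9 kcal/mol in electronic energy between the minima at the two ends of the path at B3LYP-D3(BJ)/def2-SVP in the gas phase.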